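The forecaster could see the two structures and the list of bonds that change, and it could see no number from the calculation. The drawing to work from is `C=[C:6]([N:5]=[C:9](N)N)[N:1](C)C>>C=[C:6]=[N:5][C:9](N)(N)[N:1](C)C`. On the left, C6 carries a methylene end, the dimethylamino nitrogen N1 and the nitrogen N5, and N5 is double-bonded to C9, which bears two amino groups. On the right, N1 sits on C9, which now has four nitrogens around it, and C6 has a double bond to the methylene carbon and another to N5. So N1-C6 breaks and N1-C9 forms. C9-N5 drops to a single bond, and C6-N5 rises to a double bond. The dimethylamino group has walked from one carbon to the other across N5.

The forecaster pictured a ring of four atoms, N1, C6, N5 and C9, with N1 bridging the two carbons. It reasoned that overlap in such a ring would be poor. The forecaster thought the lone pair on N1 would help a little by engaging C9 as a nucleophile while N1-C6 loosened. It argued that the two amino groups on C9 would make that carbon a well-stabilized site for the incoming nitrogen. It expected a barrier of the kind that four-centre shifts of this sort carry, softened somewhat by that help. The forecaster reasoned that the product would give up the conjugated arrangement of the reactant, so the step should be clearly uphill. It concluded that an uphill step should have a late transition state. The forecaster expected N1-C6 to be well stretched at that point. It expected N1-C9 to be somewhat longer than a normal single bond and close to made.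

Now for the calculation. The search ends on a structure with a single imaginary frequency of 438i cm-1. N1-C6 makes up 93% of the stretching of the two forming and breaking bonds in the imaginary mode, and N1-C9 makes up 7% of the stretching of the two forming and breaking bonds in the imaginary mode.

How high is the climb? For the energies, barriers are counted from the minimum at the reactant end of the path; unless something else is named they are given in electronic energy, in the gas phase, at ωB97M-V/def2-TZVP//B3LYP-D3(BJ)/def2-SVP. Overall the step costs a reaction energy of 27.0 kcal/mol in electronic energy between the minima at the two ends of the path at ωB97M-V/def2-TZVP//B3LYP-D3(BJ)/def2-SVP in the gas phase. The calculation gives a 55.4 kcal/mol barrier in electronic energy above the minimum at the reactant end of the path at ωB97M-V/def2-TZVP//B3LYP-D3(BJ)/def2-SVP in the gas phase. Against that climb, the blind forecast of 42.0 kcal/mol for the barrier in electronic energy above the minimum at the reactant end of the path at ωB97M-V/def2-TZVP//B3LYP-D3(BJ)/def2-SVP in the gas phase lies 13.4 kcal/mol under the calculated value.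

How far has the breaking bond stretched? The computed path has N1-C6 at 1.39 Å at the reactant end of the path and then N1-C6 at 1.89 Å at the transition state. For this bond, the forecast of 2.05 Å for N1-C6 is 0.16 Å longer than the calculated value.

And the forming bond? The optimised structure has N1-C9 at 1.60 Å, and the path ends with N1-C9 at 1.47 Å at the product end of the path. The blind forecast of 1.85 Å for N1-C9 at the transition state is 0.25 Å longer than the calculated value.

Lengths tell one side of the story, and bond orders tell the other. Here, by bond order is meant the Wiberg bond order in the IAO basis, by charge the IAO charge, at B3LYP-D3(BJ)/def2-SVP. The two bonds to N1 carry a bond order of 0.79 for N1-C9 at the transition state and a bond order of 0.46 for N1-C6. What about the two bonds through N5? They carry a bond order of 0.98 for C9-N5 and a bond order of 1.63 for C6-N5.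

How far along is each bond that forms or breaks? N1-C9 has covered 82% of the way to its product bond order, and N1-C6 has covered 61% of the way to its product bond order. On average the two forming and breaking bonds stand at 71% of their change in bond order. On the look of the whole structure, the blind forecast that the transition state would be late holds: the transition state is late.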